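I begin with the drawing: `COc1cccc(/[C:3](=[CH:1]/[CH:8]=[N:2]/C)[CH3:7])c1>>COc1cccc([C:3](/[CH:1]=[CH:8]\[NH:2]C)=[CH2:7])c1`. On the left, C3 carries the aryl ring with its methoxy group and the methyl group C7, and C3 is double-bonded to C1. C1 bears one hydrogen and is joined to C8. C8 bears one hydrogen and is double-bonded to N2, and N2 carries a methyl group. H7 is one of the hydrogens on C7. On the right, the former H7 stands on N2. The H7-N2 bond forms. The H7-C7 bond breaks. The chain between them is redrawn too: C7-C3 rises to a double bond, C3-C1 drops to a single bond, C1-C8 rises to a double bond, and C8-N2 drops to a single bond. The methoxy group and the methyl group on N2 are drawn alike on both sides.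

As drawn, from left to right, this step is a [1,5] sigmatropic shift of hydrogen from a methyl group, cis to the imine carbon and facing the lone pair of nitrogen, to the nitrogen of a 1-azadiene, giving a dienamine.

The saddle point and the minima on both sides were optimised at B3LYP-D3(BJ)/def2-SVP. Each further level is a single point on those geometries. I have three questions. How high is the saddle point? What is the reaction energy? How far do these numbers differ from level to level?

I settle the convention now. What follows is electronic energy at B3LYP-D3(BJ)/def2-SVP in the gas phase, with each barrier counted from the reactant at its lowest located minimum, wherever nothing else is named.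

For this hydrogen shift, the calculation finds a 25.8 kcal/mol barrier above the reactant at its lowest located minimum, in electronic energy at B3LYP-D3(BJ)/def2-SVP in the gas phase. Between the two ends of the step lies a reaction energy of 2.8 kcal/mol between the reactant and the product, each at its lowest located minimum, in electronic energy at B3LYP-D3(BJ)/def2-SVP in the gas phase.

I take the dispersion term away next. That leaves a 26.5 kcal/mol barrier above the reactant at its lowest located minimum, in electronic energy at B3LYP/def2-SVP//B3LYP-D3(BJ)/def2-SVP in the gas phase. The two ends of the step are then separated by a reaction energy of 5.1 kcal/mol between the reactant and the product, each at its lowest located minimum, in electronic energy at B3LYP/def2-SVP//B3LYP-D3(BJ)/def2-SVP in the gas phase. At B3LYP-D3(BJ)/def2-SVP, in electronic energy, the D3(BJ) dispersion term moves the barrier, counted from the reactant at its lowest located minimum, by 0.7 kcal/mol: the two values count as about the same.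

Now I change the basis set and keep everything else. The saddle point now stands at a 28.3 kcal/mol barrier above the reactant at its lowest located minimum, in electronic energy at B3LYP-D3(BJ)/def2-TZVP//B3LYP-D3(BJ)/def2-SVP in the gas phase. The step itself comes with a reaction energy of 3.8 kcal/mol between the reactant and the product, each at its lowest located minimum, in electronic energy at B3LYP-D3(BJ)/def2-TZVP//B3LYP-D3(BJ)/def2-SVP in the gas phase. Set against B3LYP-D3(BJ)/def2-SVP, B3LYP-D3(BJ)/def2-TZVP//B3LYP-D3(BJ)/def2-SVP raises the barrier, counted from the reactant at its lowest located minimum, by 2.5 kcal/mol; both barriers are in electronic energy in the gas phase.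

I turn to the next functional and return to the basis set I started with. Here I get a 23.8 kcal/mol barrier above the reactant at its lowest located minimum, in electronic energy at PBE0-D3(BJ)/def2-SVP//B3LYP-D3(BJ)/def2-SVP in the gas phase. The two ends now differ by a reaction energy of 2.1 kcal/mol between the reactant and the product, each at its lowest located minimum, in electronic energy at PBE0-D3(BJ)/def2-SVP//B3LYP-D3(BJ)/def2-SVP in the gas phase. Set against B3LYP-D3(BJ)/def2-SVP, PBE0-D3(BJ)/def2-SVP//B3LYP-D3(BJ)/def2-SVP lowers the barrier, counted from the reactant at its lowest located minimum, by 2.0 kcal/mol; both barriers are in electronic energy in the gas phase.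

I keep that functional and change the basis set once again. This yields a 26.1 kcal/mol barrier above the reactant at its lowest located minimum, in electronic energy at PBE0-D3(BJ)/def2-TZVP//B3LYP-D3(BJ)/def2-SVP in the gas phase. Alongside it stands a reaction energy of 3.5 kcal/mol between the reactant and the product, each at its lowest located minimum, in electronic energy at PBE0-D3(BJ)/def2-TZVP//B3LYP-D3(BJ)/def2-SVP in the gas phase. Set against B3LYP-D3(BJ)/def2-SVP, PBE0-D3(BJ)/def2-TZVP//B3LYP-D3(BJ)/def2-SVP moves the barrier, counted from the reactant at its lowest located minimum, by 0.3 kcal/mol: the two values count as about the same; both barriers are in electronic energy in the gas phase.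

One functional remains on my list. For the same saddle point it gives a 29.9 kcal/mol barrier above the reactant at its lowest located minimum, in electronic energy at ωB97M-V/def2-TZVP//B3LYP-D3(BJ)/def2-SVP in the gas phase. The step carries a reaction energy of 3.7 kcal/mol between the reactant and the product, each at its lowest located minimum, in electronic energy at ωB97M-V/def2-TZVP//B3LYP-D3(BJ)/def2-SVP in the gas phase. Set against B3LYP-D3(BJ)/def2-SVP, ωB97M-V/def2-TZVP//B3LYP-D3(BJ)/def2-SVP raises the barrier, counted from the reactant at its lowest located minimum, by 4.1 kcal/mol; both barriers are in electronic energy in the gas phase.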